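The bonds to make and break stand in `C[C:4]#[C:6]C.CC(=O)OC[S:3][OH:8]>>CC(=O)OC[S@:3](/[C:6](C)=[CH:4]/C)=[O:8]`: C4-H8 and C6-S3 form, O8-H8 breaks. I read the left side. H8 sits on O8, O8 sits on S3, and S3 carries a methylene that bears the acetate ester. I read the right side. The former H8 now sits on C4, and S3 now holds C6. O8 stays on S3, drawn single on the left and double on the right. C4 and C6 stay bonded to each other, drawn triple on the left and double on the right. Each of them keeps its methyl group. As drawn, from left to right, this step is a syn addition of a sulfenic acid to an alkyne over five centres, giving the vinyl sulfoxide.

I want the height of this saddle point. How high is it? Which kind of energy do I quote? From which zero do I count?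

I fix my convention now: unless something else is named, barriers are counted from the separated molecules and given in electronic energy, in the gas phase, at ωB97M-V/def2-TZVP//B3LYP-D3(BJ)/def2-SVP. My baseline is a 22.2 kcal/mol barrier above the separated molecules, in electronic energy at ωB97M-V/def2-TZVP//B3LYP-D3(BJ)/def2-SVP in the gas phase.

Now I walk through the kinds of energy, one at a time. With the zero-point term in, I write down a 20.5 kcal/mol barrier above the separated molecules, in electronic energy with zero-point energy at ωB97M-V/def2-TZVP//B3LYP-D3(BJ)/def2-SVP in the gas phase. The enthalpy of activation is the difference in enthalpy between the transition state and the reactants. Here I write down a 19.9 kcal/mol barrier above the separated molecules, in enthalpy at ωB97M-V/def2-TZVP//B3LYP-D3(BJ)/def2-SVP in the gas phase. The harmonic treatment gives a 33.0 kcal/mol barrier above the separated molecules, in free energy (harmonic, 1 atm) at ωB97M-V/def2-TZVP//B3LYP-D3(BJ)/def2-SVP in the gas phase. Treating the low modes after Grimme, I get a 32.9 kcal/mol barrier above the separated molecules, in free energy (low modes after Grimme, 1 atm) at ωB97M-V/def2-TZVP//B3LYP-D3(BJ)/def2-SVP in the gas phase. Then I change the standard state. The harmonic treatment now gives a 31.1 kcal/mol barrier above the separated molecules, in free energy (harmonic, 1 M) at ωB97M-V/def2-TZVP//B3LYP-D3(BJ)/def2-SVP in the gas phase. The Grimme treatment now gives a 31.0 kcal/mol barrier above the separated molecules, in free energy (low modes after Grimme, 1 M) at ωB97M-V/def2-TZVP//B3LYP-D3(BJ)/def2-SVP in the gas phase.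

So far every count has started at the separated molecules. I change the zero. The two partners also form a complex, the minimum at the reactant end of the path. From there I read a 28.7 kcal/mol barrier above the complex of the two partners, in electronic energy at ωB97M-V/def2-TZVP//B3LYP-D3(BJ)/def2-SVP in the gas phase. In free energy, from that same complex, I read a 28.3 kcal/mol barrier above the complex of the two partners, in free energy (harmonic, 1 M) at ωB97M-V/def2-TZVP//B3LYP-D3(BJ)/def2-SVP in the gas phase. How far apart do the two zeros lie? Counted from the complex of the two partners the barrier in electronic energy at B3LYP-D3(BJ)/def2-SVP in the gas phase is 8.9 kcal/mol higher than counted from the separated molecules. One caution: in a basis of this size each partner borrows the other's basis functions once the two are close, which lowers the complex and the transition state by a few kcal/mol against the separated molecules (basis-set superposition).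

Where does the step lead? I go to the far end of the path. The step has a -5.9 kcal/mol reaction energy between the minima at the two ends of the path, in electronic energy at B3LYP-D3(BJ)/def2-SVP in the gas phase. It also has a -12.6 kcal/mol reaction energy between the minima at the two ends of the path, in electronic energy at ωB97M-V/def2-TZVP//B3LYP-D3(BJ)/def2-SVP in the gas phase.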